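`CC(C)[C:9]#[N+:8][O-:4].CC[C:5]#[C:3]C>>CC[c:5]1[o:4][n:8][c:9](C(C)C)[c:3]1C` is the ethyl member, and `CC(C)[C:9]#[N+:8][O-:4].C[C:3]#[C:5]Br>>CC(C)[c:9]1[n:8][o:4][c:5](Br)[c:3]1C` is the bromo member. Read from left to right, both reactions drawn here are of one class: each is a 1,3-dipolar cycloaddition of a nitrile oxide to an alkyne.

Between the two drawings one thing changes: the group on C5 of the alkyne is an ethyl group in the ethyl member and a bromine atom in the bromo member. C5 is one of the two alkyne carbons that take on a new bond, so the changed group sits directly on an atom that gains a bond. The nitrile oxide is `CC(C)[C:9]#[N+:8][O-:4]`, the same molecule in both members: an isopropyl group stands on C9, C9 is triple-bonded to N8, and N8 is bonded to O4, with a formal plus charge on N8 and a formal minus charge on O4. The other alkyne carbon, C3, carries a methyl group in both members. Two bonds form, C9-C3 and O4-C5, and none of the drawn bonds breaks: no atom leaves either molecule. The C9-N8 and C3-C5 triple bonds are kept as bonds of the new ring. Each product is an isoxazole, a ring of five atoms, C3, C5, O4, N8 and C9, with the isopropyl group on C9, the methyl group on C3, and the ethyl group or the bromine atom on C5.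

Gaps of 1.0 kcal/mol or less are left uncalled; all barriers here come from one level, B3LYP-D3(BJ)/def2-SVP, in the gas phase; both kinds of energy are computed on one set of geometries, optimised at B3LYP-D3(BJ)/def2-SVP, with the harmonic frequencies from there; both members' barriers are counted from the separated molecules; for the free energies every molecule counts as an ideal gas at 1 atm and 298.15 K; two freely moving molecules have become one body at the saddle point, which trades translation and rotation for vibration, and the free energy counts this trade where the electronic energy does not. The barriers in electronic energy are 12.6 kcal/mol for the ethyl member and 13.9 kcal/mol for the bromo member; the gap is 1.3 kcal/mol, and the lower barrier is the ethyl member's. In free energy the calculation gives 28.3 kcal/mol for the ethyl member and 26.2 kcal/mol for the bromo member; the gap is 2.1 kcal/mol, and the lower barrier is the bromo member's. Going from electronic energy to free energy, the barrier of the ethyl member moves by +15.7 kcal/mol, that of the bromo member by +12.3 kcal/mol: the gap (the bromo member's barrier less the ethyl member's) goes from +1.3 kcal/mol to -2.1 kcal/mol and so moves by 3.4 kcal/mol. For the 182 pairs counted in this class, which 139 reactions make up, the sizes of the moves have these medians: 12.2 kcal/mol for a barrier, 0.6 kcal/mol for a gap; for eight of ten gaps the move is 1.2 kcal/mol or less; 99 of the pairs have a gap that is called in electronic energy: in free energy the order is kept in 81 of these, turned round in 1 and too close to call in 17; this pair is among those counted. As for a further pair of this class, the estimate of the gap in free energy is the gap in electronic energy, to within 1.2 kcal/mol in eight cases of ten; a barrier by itself moves by 12.2 kcal/mol in the median, at least twice as far as a gap (0.6 kcal/mol); what is counted is what the change of the kind of energy does to a pair's gap, not the error of the harmonic treatment. Worked on this pair: a move of 3.4 kcal/mol, beyond the allowance of 1.2 kcal/mol; and the order is turned round: the lower barrier is the ethyl member's in electronic energy and the bromo member's in free energy.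

How often such an estimate holds was counted on some computed cases of the class; for further cases it may hold less often.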